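`CC[C:9](C(=O)OC)=[N+:2]=[N-:6].CO[C:7]#[CH:1]`

The ring in which the bonds change has five atoms, C9, N2, N6, C7 and C1, and the reaction that closes it is drawn as `CC[C:9](C(=O)OC)=[N+:2]=[N-:6].CO[C:7]#[CH:1]>>CC[C@@:9]1(C(=O)OC)[N:2]=[N:6][C:7](OC)=[CH:1]1`. As drawn, from left to right, this step is a 1,3-dipolar cycloaddition of a diazo compound to an alkyne. On the left, C9 bears an ethyl group and a methyl ester group and is joined to the chain of N2 and N6; C7 and C1 are the two carbons of the triple bond, with the methoxy group on C7 and a hydrogen on C1. Two bonds form, C9-C1 and N6-C7. C9-N2 drops to a single bond, and C1-C7 is drawn as a triple bond on the left and as a double bond on the right. In the product, C9 is a ring carbon that still bears the ethyl and ester groups.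

How high does the saddle point of this step stand above the two separated molecules? How much does that height depend on the kind of energy quoted, and how much on the level applied to the same geometries?

The setting, unless another is named: electronic energy, ωB97M-V/def2-TZVP//B3LYP-D3(BJ)/def2-SVP, the gas phase, with a barrier measured from the separated molecules. The bare electronic energy comes first, and the calculation finds an 18.1 kcal/mol barrier in electronic energy above the separated molecules at ωB97M-V/def2-TZVP//B3LYP-D3(BJ)/def2-SVP in the gas phase. Zero-point energy is the next term to enter, and with it the saddle point carries an 18.9 kcal/mol barrier in electronic energy with zero-point energy above the separated molecules at ωB97M-V/def2-TZVP//B3LYP-D3(BJ)/def2-SVP in the gas phase. The barrier, counted from the separated molecules, moves by 0.8 kcal/mol when electronic energy with zero-point energy takes the place of electronic energy at B3LYP-D3(BJ)/def2-SVP in the gas phase: the two values count as about the same. Enthalpy comes next, with an 18.4 kcal/mol barrier in enthalpy above the separated molecules at ωB97M-V/def2-TZVP//B3LYP-D3(BJ)/def2-SVP in the gas phase. The barrier, counted from the separated molecules, moves by 0.3 kcal/mol when enthalpy takes the place of electronic energy at B3LYP-D3(BJ)/def2-SVP in the gas phase: the two values count as about the same. Free energy brings another number, a 31.3 kcal/mol barrier in free energy (harmonic, 1 atm) above the separated molecules at ωB97M-V/def2-TZVP//B3LYP-D3(BJ)/def2-SVP in the gas phase.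

The treatment of low modes after Grimme gives each vibration an entropy between that of a harmonic oscillator and that of a free rotor, the softer the vibration, the closer to the rotor, while zero-point energy and enthalpy stay harmonic. With this treatment, the saddle point stands at a 32.0 kcal/mol barrier in free energy (low modes after Grimme, 1 atm) above the separated molecules at ωB97M-V/def2-TZVP//B3LYP-D3(BJ)/def2-SVP in the gas phase.

The last choice is the standard state. The harmonic treatment then returns a 29.4 kcal/mol barrier in free energy (harmonic, 1 M) above the separated molecules at ωB97M-V/def2-TZVP//B3LYP-D3(BJ)/def2-SVP in the gas phase. The treatment after Grimme, with the same standard state, leads to a 30.1 kcal/mol barrier in free energy (low modes after Grimme, 1 M) above the separated molecules at ωB97M-V/def2-TZVP//B3LYP-D3(BJ)/def2-SVP in the gas phase.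

What do other levels give? The next comparison leaves the geometries untouched. With the saddle point and the minima on both sides kept as optimised at B3LYP-D3(BJ)/def2-SVP, the barrier in electronic energy above the separated molecules in the gas phase comes to 13.9 kcal/mol at B3LYP-D3(BJ)/def2-SVP, 17.2 kcal/mol at B3LYP-D3(BJ)/def2-TZVP, 17.5 kcal/mol at ωB97X-D/def2-SVP and 18.1 kcal/mol at ωB97M-V/def2-TZVP. Two of these values can be read against the level of the geometries themselves. In electronic energy in the gas phase, the change from B3LYP-D3(BJ)/def2-SVP to B3LYP-D3(BJ)/def2-TZVP//B3LYP-D3(BJ)/def2-SVP raises the barrier, counted from the separated molecules, by 3.3 kcal/mol. In electronic energy in the gas phase, the change from B3LYP-D3(BJ)/def2-SVP to ωB97X-D/def2-SVP//B3LYP-D3(BJ)/def2-SVP raises the barrier, counted from the separated molecules, by 3.6 kcal/mol.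

Where does the step lead? The step has a reaction energy of -53.1 kcal/mol in electronic energy between the minima at the two ends of the path at ωB97M-V/def2-TZVP//B3LYP-D3(BJ)/def2-SVP in the gas phase. It shows a reaction energy of -47.8 kcal/mol in electronic energy between the minima at the two ends of the path at B3LYP-D3(BJ)/def2-SVP in the gas phase.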